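`CC(C)(C)[C@:8]1(C)[CH:6]=[CH:5][O:7]1>>CC(C)(C)/[C:8](C)=[CH:6]/[CH:5]=[O:7]`

`CC(C)[C@@:8]1(C)[CH:6]=[CH:5][O:7]1>>CC(C)/[C:8](C)=[CH:6]/[CH:5]=[O:7]`

The pair shown is made of two reactions of a single class: from left to right as drawn, a four-electron ring opening of a 2H-oxete each time.

In the tert-butyl member and the isopropyl member alike, the same four atoms carry the change: O7, C5, C6 and C8. On the left-hand side of each reaction these atoms form a four-membered ring with a double bond between C5 and C6, and C8 bears a methyl group and the varied group. On the right-hand side stands an open chain running from C8 through C6 and C5 to O7. The O7-C8 bond breaks, and the ring is gone. C6-C8 rises to a double bond, O7-C5 rises to a double bond, and C5-C6 drops to a single bond. The one group changed is the tert-butyl group, replaced by an isopropyl group in the isopropyl member. On both sides it stands directly on C8, an atom whose bonds change: the ring carbon bonded to O7 on the left, one end of the C6-C8 double bond on the right.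

The four numbers rest on the structures optimised at B3LYP-D3(BJ)/def2-SVP, on which the harmonic frequencies are computed at the same level; for both members the reaction energy is taken between the reactant and the product, each at its lowest located minimum, right-hand side less left-hand side; neither the level nor the medium changes: each number is a reaction energy at B3LYP-D3(BJ)/def2-SVP in the gas phase; two reaction energies within 1.0 kcal/mol of each other are too close to call; otherwise the more negative one is named as the lower; the conditions behind a free energy are an ideal gas at 1 atm for each molecule, and 298.15 K.

In electronic energy the tert-butyl member shows a reaction energy of -25.8 kcal/mol, the isopropyl member one of -26.3 kcal/mol: too close to call, the difference being 0.5 kcal/mol.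

In free energy the reaction energy of the tert-butyl member is -27.2 kcal/mol and that of the isopropyl member -28.6 kcal/mol, so that the isopropyl member lies 1.4 kcal/mol lower.

The difference, the isopropyl member's reaction energy less the tert-butyl member's, is itself a reaction energy: that of a formal exchange, the isopropyl member's reaction run forwards and the tert-butyl member's run backwards.

The shifts from electronic energy to free energy are -1.4 kcal/mol (the tert-butyl member) and -2.3 kcal/mol (the isopropyl member); with its sign, the difference is -0.5 kcal/mol before and -1.4 kcal/mol after the change, 0.9 kcal/mol apart.

For this class the count runs over 368 pairs, which draw on 264 reactions: by size, reaction energies shift by 1.4 kcal/mol in the median and differences change by 0.4 kcal/mol; eight in ten differences change by no more than 0.7 kcal/mol; a lower member is named in electronic energy in 303 pairs; in free energy that member stays lower in 290, gives way in none, and the call is too close in 13; this pair was itself counted.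

For one more pair from the class, the difference in free energy can be put equal to the one in electronic energy, a rule that is off by 0.7 kcal/mol or less eight times out of ten; of the 303 ranked pairs the ranking survives in 290; the 0.4 kcal/mol of a difference compares with 1.4 kcal/mol for a reaction energy on its own: at least double; the accuracy of the harmonic treatment is not what these counts test.

This pair: a change of 0.9 kcal/mol in the difference, outside the 0.7 kcal/mol that covers eight pairs in ten; no ranking can be given in electronic energy; in free energy the isopropyl member is the lower.

How often such an estimate holds was counted on some computed cases of the class; for further cases it may hold less often.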